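In `C[C:5](=N)[CH3:3]` the carbon C5 carries two methyl groups and a double bond to nitrogen, and C3 is one of those methyl carbons. In `N[CH:4]=[O:7]` the carbon C4 carries an amino group, a hydrogen and a double bond to O7.

The step as drawn is `C[C:5](=N)[CH3:3].N[CH:4]=[O:7]>>[H]/N=[C:5](/C)[O:7][CH:4](N)[CH3:3]`. C3-C4 forms, C5-O7 forms, C3-C5 breaks and C4-O7 drops to a single bond. The methyl group on C3 moves from C5 to C4. C5 keeps its other methyl group and its double bond to nitrogen, and it now carries O7. At the transition state the reacting atoms form a ring of four atoms.

What should such a shift of a methyl group cost, and how should it run? The forecaster thought the cleavage of C3-C5 would be the expensive part, since nothing would stabilise a departing methyl group. Addition of O7 to C5 should be the easy motion, and C5-O7 should change before C3-C5. The forecaster pictured a path in two stages, with the oxygen adding and the methyl group shifting next. It reasoned that the methyl transfer would set the barrier, and that the transition state would sit late.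

Energies and bond orders enter from here on. For all of them, barriers are counted from the complex of the two partners; unless something else is named they are given in electronic energy, in the gas phase, at B3LYP-D3(BJ)/def2-SVP. Throughout, the bond orders are of Wiberg's kind, in the IAO basis. The bonds to look at are C3-C5, C5-O7 and C3-C4. At 3% of the stretch of the path in which the bonds change the electronic energy at B3LYP-D3(BJ)/def2-SVP in the gas phase is 41.7 kcal/mol above the complex of the two partners, with C3-C4 at 2.54 Å (bond order 0.02), C5-O7 at 2.09 Å (0.09), C3-C5 at 1.65 Å (0.95).

Where on the way does the transition state lie? The transition state comes at 47% of the stretch of the path in which the bonds change. The blind forecast that the transition state would be late does not hold: judged by how far the bond changes have come at the transition state, 44% on average (under 40% early, over 60% late), the transition state is central; the per cent of the stretch says where it lies on the way, which is another measure.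

How high is that saddle point? The calculation arrives at a barrier in electronic energy above the complex of the two partners at ωB97M-V/def2-TZVP//B3LYP-D3(BJ)/def2-SVP in the gas phase that comes to 98.9 kcal/mol. Beside it stands a barrier in electronic energy above the complex of the two partners at B3LYP-D3(BJ)/def2-SVP in the gas phase that comes to 97.6 kcal/mol. The blind forecast of 62.0 kcal/mol for the barrier in electronic energy above the complex of the two partners at B3LYP-D3(BJ)/def2-SVP in the gas phase was 35.6 kcal/mol too low.

Do the three bonds change together or one after the other? C3-C5 reaches half of its change at 42% of the stretch of the path in which the bonds change; C5-O7 reaches half of its change at 47% of that stretch; C3-C4 reaches half of its change at 59% of that stretch. At the transition state, C3-C5 is further along than C3-C4 at the transition state. Concerning the sequence, the blind forecast that C5-O7 would change before C3-C5 along the path stays open: the calculation does not settle it. The forecast that the path would run in two stages does not hold: the path runs in one stage.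

How do C3-C4, C5-O7 and C3-C5 stand where the stretch runs out? At 99% of the stretch of the path in which the bonds change the electronic energy at B3LYP-D3(BJ)/def2-SVP in the gas phase is 38.6 kcal/mol above the complex of the two partners, with C3-C4 at 1.73 Å (bond order 0.93), C5-O7 at 1.39 Å (0.96), C3-C5 at 2.47 Å (0.01). The point at 99% of that stretch is not the path's end: its energy stands 22.5 kcal/mol above the minimum at the product end of the path. The step as a whole carries a 16.1 kcal/mol reaction energy in electronic energy between the minima at the two ends of the path at B3LYP-D3(BJ)/def2-SVP in the gas phase.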